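`FC(F)(F)[C:9]#[N+:8][S-:4].C[CH:1]=[O:3]`

The question: which bonds change in this step, and how high is its barrier? A trifluoromethyl group sits on C9 of `FC(F)(F)[C:9]#[N+:8][S-:4]`, and a methyl group and a hydrogen sit on C1 of `C[CH:1]=[O:3]`. The product is `C[C@@H:1]1[S:4][N:8]=[C:9](C(F)(F)F)[O:3]1`. As drawn, from left to right, this step is a 1,3-dipolar cycloaddition of a nitrile sulfide to a carbonyl group. In the nitrile sulfide, C9 is triply bonded to N8, which carries the formal positive charge, and N8 is bonded to S4, which carries the formal negative charge. In acetaldehyde, C1 is the carbonyl carbon, double-bonded to O3. Two bonds form: C9-O3 and S4-C1. C9-N8 drops from a triple to a double bond, and O3-C1 drops to a single bond. The product has a five-membered ring of C1, S4, N8, C9 and O3, and none of its atoms carries a formal charge. In that ring, C9 bears the trifluoromethyl group. C1 bears O3, S4, the methyl group and a hydrogen, and is a stereocentre, drawn with one configuration. A solvent model enters by single points alone, on the geometries optimised in the gas phase; the barriers told here are electronic energies, all at B3LYP-D3(BJ)/def2-SVP; every barrier is taken from the separated molecules. For this step the calculation gives a barrier of 2.0 kcal/mol in the gas phase and of 4.6 kcal/mol in a conductor-like polarizable continuum model of acetonitrile, a shift of +2.6 kcal/mol with the change of medium. Looking at all 49 counted steps of this class, eight of ten shifts lie from +2.1 kcal/mol to +5.4 kcal/mol, around a median of +3.8 kcal/mol; this step, itself counted, lies within that span. With a further step of the class in view, add 3.8 kcal/mol to the value in the gas phase, and the result estimates that step's barrier in the conductor-like model of acetonitrile, in most cases within 1.7 kcal/mol, the farthest that the span runs from its median; the margin tells how well the one medium's barrier can stand in for the other's, nothing on the continuum model's accuracy. On the present step 2.0 kcal/mol plus 3.8 kcal/mol comes out at 5.8 kcal/mol, while the conductor-like model of acetonitrile gives 4.6 kcal/mol, and that leaves 1.2 kcal/mol, inside the margin; the barrier in the gas phase, left as it is, lies 2.6 kcal/mol from the value computed in the conductor-like model of acetonitrile.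

How often such an estimate holds was counted on some computed cases of the class; for further cases it may hold less often.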